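The reaction as drawn, `C/[C:4]([N:1]=[N+:9]=[N-:5])=[N:8]\c1ccc(-c2ccco2)cc1>>C[c:4]1[n:1][n:9][n:5][n:8]1-c1ccc(-c2ccco2)cc1`, puts a methyl group on C4 and an aryl ring on N8, and that ring carries a furyl group at its para position. C4 also holds N1, the near end of the azide chain N1, N9, N5, and N5 is the terminal nitrogen of that chain. C4 and N8 are joined by a double bond as drawn. The product has a five-membered ring of one carbon and four nitrogens, with the methyl group on the carbon and the aryl ring on a nitrogen. N8-N5 forms as the one new bond, and it closes the ring. The step drawn here, read from left to right, is an azide-tetrazole ring closure.

From these structures the forecaster reasoned that the lone pair of N8 would attack N5. The forecaster judged that the main cost would be bending the azide chain and turning that lone pair towards N5. It thought the aryl group on N8 would delocalize the lone pair and raise the barrier. The forecaster argued that the closed ring should gain stabilization and lie below the open azide.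

One saddle point can support several correct numbers for its barrier, depending on how the energy is taken. For what comes next, barriers are counted from the minimum at the reactant end of the path; unless something else is named they are given in electronic energy, in the gas phase, at ωB97M-V/def2-TZVP//B3LYP-D3(BJ)/def2-SVP. The calculation arrives at a 14.8 kcal/mol barrier in electronic energy above the minimum at the reactant end of the path at ωB97M-V/def2-TZVP//B3LYP-D3(BJ)/def2-SVP in the gas phase. The blind forecast of 19.0 kcal/mol for the barrier in electronic energy above the minimum at the reactant end of the path at ωB97M-V/def2-TZVP//B3LYP-D3(BJ)/def2-SVP in the gas phase came out 4.2 kcal/mol too high.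

The same geometries were also taken to other levels, and the barrier in electronic energy above the minimum at the reactant end of the path in the gas phase, always with the saddle point and the minima on both sides as optimised at B3LYP-D3(BJ)/def2-SVP, comes to 14.0 kcal/mol at B3LYP-D3(BJ)/def2-SVP, 12.7 kcal/mol at B3LYP/6-31G(d), 15.4 kcal/mol at M06-2X/6-31G(d), 15.2 kcal/mol at ωB97X-D/6-311+G(d,p) and 14.8 kcal/mol at ωB97M-V/def2-TZVP. Set against the geometry's own level, in electronic energy in the gas phase, the change from B3LYP-D3(BJ)/def2-SVP to B3LYP/6-31G(d)//B3LYP-D3(BJ)/def2-SVP lowers the barrier, counted from the minimum at the reactant end of the path, by 1.3 kcal/mol. Next in the series, in electronic energy in the gas phase, the change from B3LYP-D3(BJ)/def2-SVP to M06-2X/6-31G(d)//B3LYP-D3(BJ)/def2-SVP raises the barrier, counted from the minimum at the reactant end of the path, by 1.4 kcal/mol. For the last of these comparisons, in electronic energy in the gas phase, the change from B3LYP-D3(BJ)/def2-SVP to ωB97X-D/6-311+G(d,p)//B3LYP-D3(BJ)/def2-SVP raises the barrier, counted from the minimum at the reactant end of the path, by 1.2 kcal/mol.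

A continuum around the molecule is the final thing varied here. To begin with, going from the gas phase to a conductor-like polarizable continuum model of acetonitrile at B3LYP-D3(BJ)/def2-SVP, in electronic energy, moves the barrier, counted from the minimum at the reactant end of the path, by 0.6 kcal/mol, which counts as about the same. In the same solvent, going from the gas phase to the SMD (solvation model based on density) continuum model of acetonitrile at B3LYP-D3(BJ)/def2-SVP, in electronic energy, lowers the barrier, counted from the minimum at the reactant end of the path, by 1.2 kcal/mol. Turning to the other solvent, going from the gas phase to a conductor-like polarizable continuum model of toluene at B3LYP-D3(BJ)/def2-SVP, in electronic energy, moves the barrier, counted from the minimum at the reactant end of the path, by 0.3 kcal/mol, which counts as about the same. With its second model, going from the gas phase to the SMD (solvation model based on density) continuum model of toluene at B3LYP-D3(BJ)/def2-SVP, in electronic energy, moves the barrier, counted from the minimum at the reactant end of the path, by 0.9 kcal/mol, which counts as about the same.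

The path ends at the closed ring. The step carries a -12.0 kcal/mol reaction energy in electronic energy between the minima at the two ends of the path at B3LYP-D3(BJ)/def2-SVP in the gas phase. The step also shows a -18.3 kcal/mol reaction energy in electronic energy between the minima at the two ends of the path at ωB97M-V/def2-TZVP//B3LYP-D3(BJ)/def2-SVP in the gas phase. The blind forecast of -17.0 kcal/mol for the reaction energy in electronic energy between the minima at the two ends of the path at ωB97M-V/def2-TZVP//B3LYP-D3(BJ)/def2-SVP in the gas phase came out 1.3 kcal/mol too high, which counts as a hit.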